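What can be read off the structures as drawn? Both `c1ccc([C:8]2=[N:6][C@H:1](C3CC3)[CH2:7]2)cc1` and `Br[C@H:1]1[CH2:7][C:8](c2ccccc2)=[N:6]1` are four-membered rings made of C1, N6, C8 and C7. C8 carries a phenyl group and C7 is a methylene end. C1 carries the one group that varies: a cyclopropyl ring in one member, a bromine atom in the other. The reaction of the cyclopropyl member, written with its atom labels, is `c1ccc([C:8]2=[N:6][C@H:1](C3CC3)[CH2:7]2)cc1>>c1ccc([C:8](/[N:6]=[CH:1]\C2CC2)=[CH2:7])cc1`. The same labels serve the bromo member. In both, C7-C1 breaks and the ring opens. C7-C8 rises to a double bond, N6-C1 rises to a double bond, and C8-N6 drops to a single bond. The varied group stands directly on C1, one end of the breaking bond.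

What should that group do? The forecaster reasoned that bromine would help in two ways. It reasoned that the lone pairs of bromine would feed the developing double bond between C1 and N6. The forecaster also thought that the carbon-bromine bond would drain electron density from C7-C1 and weaken it in the reactant. The forecaster judged that the cyclopropyl ring would be a weaker donor, with its bent bonds lining up only in part with the forming pi system. The forecaster expected the bromo member to open with the lower barrier, and it guessed a size for the gap as well.

Barriers are counted from the reactant at its lowest located minimum; unless something else is named they are given in electronic energy, in the gas phase, at ωB97M-V/def2-TZVP//B3LYP-D3(BJ)/def2-SVP. The blind forecast that the bromo member would have the lower barrier does not hold: the barrier in electronic energy above the reactant at its lowest located minimum at ωB97M-V/def2-TZVP//B3LYP-D3(BJ)/def2-SVP in the gas phase for the cyclopropyl member, 40.3 kcal/mol, is lower than that for the bromo member, 45.4 kcal/mol. On the margin, the blind forecast of 3.0 kcal/mol for the gap by which the bromo member would lie below the other, both barriers taken in electronic energy above the reactant at its lowest located minimum at ωB97M-V/def2-TZVP//B3LYP-D3(BJ)/def2-SVP in the gas phase, came out 8.1 kcal/mol too large. How far apart, then, do the two members stand? The barrier in electronic energy above the reactant at its lowest located minimum at ωB97M-V/def2-TZVP//B3LYP-D3(BJ)/def2-SVP in the gas phase of the bromo member lies 5.1 kcal/mol above that of the cyclopropyl member.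

That leaves a question open: what does each transition state look like at the bond that carries the varied group? The yardstick has to be fixed first: by bond order is meant the Wiberg bond order in the IAO basis, at B3LYP-D3(BJ)/def2-SVP. How far has C7-C1 come in each member? The share of its change in bond order that C7-C1 has made at the transition state of the cyclopropyl member, 47%, and that at the transition state of the bromo member, 47%, are about the same. And where does the saddle point sit along each path? The transition state is central in both members. Where does each step end, measured against its ring? The reaction energy in electronic energy between the separate, relaxed molecules of the two sides at ωB97M-V/def2-TZVP//B3LYP-D3(BJ)/def2-SVP in the gas phase for the cyclopropyl member, 0.0 kcal/mol, and that for the bromo member, 0.6 kcal/mol, are about the same. One check remains. How far does the contrast between the two barriers hang on the method? The barrier in electronic energy above the reactant at its lowest located minimum at B3LYP-D3(BJ)/def2-SVP in the gas phase for the cyclopropyl member, 36.6 kcal/mol, is lower than that for the bromo member, 41.3 kcal/mol.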